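`Fc1cccc([C:2]#[N+:8][O-:7])c1.FC(F)(F)[C:5]#[CH:6]>>Fc1cccc(-[c:2]2[n:8][o:7][c:5](C(F)(F)F)[cH:6]2)c1`

`Fc1cccc([C:2]#[N+:8][O-:7])c1.CCO[C:5]#[CH:6]>>CCO[c:5]1[o:7][n:8][c:2](-c2cccc(F)c2)[cH:6]1`

The pair shown is made of two reactions of a single class: each time, from left to right as drawn, a 1,3-dipolar cycloaddition of a nitrile oxide to an alkyne.

The trifluoromethyl member and the ethoxy member start from the same nitrile oxide: a fluorine-bearing benzene ring holds C2, C2 is triply bonded to N8, and N8 is singly bonded to O7, with a formal positive charge on N8 and a formal negative charge on O7. The second molecule on the left-hand side of each member is a terminal alkyne, with C5 triply bonded to C6 and a hydrogen on C6. The right-hand side of each reaction is one molecule, built around a new ring of five atoms that runs C2, N8, O7, C5, C6 and back to C2. Two bonds form: C2-C6 joins the carbon of the nitrile oxide to the hydrogen-bearing alkyne carbon, and O7-C5 joins the oxygen to the other alkyne carbon. The triple bonds are gone: C2-N8 drops to a double bond in the ring, and so does C6-C5. The two formal charges are gone as well. The one group that is changed is the group on C5: a trifluoromethyl group, bound through its carbon, in the trifluoromethyl member, and an ethoxy group, bound through its oxygen, in the ethoxy member. On the left-hand side that group sits on C5 as an alkyne carbon; on the right-hand side it sits on C5 as a ring carbon, next to O7 and C6. On both sides the group is bonded directly to an atom whose bonds change.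

Neither the kind of energy nor the medium changes: each number is an electronic reaction energy in the gas phase; structures are not part of the comparison: reactants and products are those optimised at B3LYP-D3(BJ)/def2-SVP for both levels; either member's reaction energy is a difference between the separate, relaxed molecules of the two sides: right-hand side less left-hand side; which member has the lower, that is the more negative, reaction energy is said only for differences above 1.0 kcal/mol.

The reaction energies at B3LYP-D3(BJ)/def2-SVP are -83.5 kcal/mol (the trifluoromethyl member) and -90.6 kcal/mol (the ethoxy member), so that the ethoxy member lies 7.1 kcal/mol lower.

Taken at ωB97M-V/def2-TZVP, the reaction energy is -86.9 kcal/mol in the trifluoromethyl member's case and -94.9 kcal/mol in the ethoxy member's; the two differ by 8.0 kcal/mol, with the ethoxy member the lower.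

Subtracting the trifluoromethyl member's reaction energy from the ethoxy member's gives the energy of a formal exchange: the ethoxy member's reaction forwards, the trifluoromethyl member's backwards.

The shifts from B3LYP-D3(BJ)/def2-SVP to ωB97M-V/def2-TZVP are -3.4 kcal/mol (the trifluoromethyl member) and -4.3 kcal/mol (the ethoxy member); that takes the difference from -7.1 kcal/mol to -8.0 kcal/mol: a change of 0.9 kcal/mol.

For this class the count runs over 245 pairs, which draw on 172 reactions: 0.5 kcal/mol is the median size of a difference's change, 3.2 kcal/mol that of a reaction energy's shift; in eight pairs out of ten the change is 1.1 kcal/mol or less; for the 156 pairs that can be ranked at B3LYP-D3(BJ)/def2-SVP, the ranking at ωB97M-V/def2-TZVP is the same in 135, reversed in none and too close to call in 21; the pairs counted for the class include this pair.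

For a pair of the class that was not counted, take the difference as it stands at B3LYP-D3(BJ)/def2-SVP and use that value at ωB97M-V/def2-TZVP: eight pairs out of ten stay within 1.1 kcal/mol; in 135 of the 156 ranked pairs the lower member stays the same; one reaction energy alone shifts by 3.2 kcal/mol in the median, at least double the 0.5 kcal/mol of a difference; whether either level is right in itself, these counts do not say.

This pair's own difference changes by 0.9 kcal/mol between the two settings, within the rule's 1.1 kcal/mol; at B3LYP-D3(BJ)/def2-SVP as at ωB97M-V/def2-TZVP, the lower reaction energy belongs to the ethoxy member.

How often such an estimate holds was counted on some computed cases of the class; for further cases it may hold less often.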